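Both sides of this step hold the same atoms, the same bonds and the same stereocentres, and the ring is the moving part: `[C@H:1]1([C@@H:10]([OH:4])[C@@H:8]([C@H:7]([O:3][C@H:2]1[S:12][c:6]1ccccc1)[CH2:5]O)[OH:11])[NH:9]C(C)=O`. The ring runs C1, C2, O3, C7, C8, C10 and back to C1; C1 carries the acetamido nitrogen N9, C2 the phenylthio sulfur S12, C7 the hydroxymethyl carbon C5, and C8 and C10 the hydroxyl oxygens O11 and O4. The motion is a tetrahydropyran ring leaving its chair. The chair is the one in which N9 on C1 is equatorial, S12 on C2 is equatorial, C5 on C7 is equatorial, O11 on C8 is equatorial and O4 on C10 is equatorial. The neural network potential OrbMol v2 yielded geometries and energies.

The forecaster reasoned that this chair was the best arrangement the ring could have, with every substituent equatorial, so that leaving it cost torsional strain and brought no relief from axial crowding. The forecaster pictured the ring passing through a half-chair or envelope-like region with several ring bonds eclipsed, and judged that C2-O3 and O3-C7 were cheap to eclipse while the carbon stretch C1, C10, C8 resisted flattening under its adjacent substituents. The forecaster also charged the barrier for the gauche relations among N9, O4 and O11, which had to open or tighten as the ring twisted. The forecaster expected the chain of weak hydrogen bonds among the hydroxyls and the amide to distort near the top, with hydroxyl rotation recovering part of the loss. The forecaster thought the twist-boat could gain a better contact, such as O4 or O11 with the hydroxymethyl oxygen, or the amide with a hydroxyl, and credited it with a further gain as S12 moved toward an axial-like position. The forecaster therefore settled on a moderate barrier and a twist-boat above the chair, softened by those gains.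

Now the calculation. The ring sets out as a chair and ends as a boat-like form, and a turn about C2-S12 comes with the motion. At the top of the barrier the ring's puckering amplitude comes to 0.56 Å; it is 0.57 Å in the chair and 0.70 Å in the boat-like form. Gas-phase electronic energy is meant, counted from the starting form, save where noted. The climb costs a barrier of 5.3 kcal/mol in electronic energy. A single starting conformer lies behind the barrier. The same climb carries a free energy barrier of 6.1 kcal/mol at 298 K (low modes after Grimme). The guess for the barrier in electronic energy, 10.5 kcal/mol, was 5.2 kcal/mol too high. The second minimum sits 3.5 kcal/mol above the first in electronic energy. For end minus start in electronic energy the guess was 5.0 kcal/mol, 1.5 kcal/mol too high. In free energy at 298 K, the end minus the start is 4.5 kcal/mol. The potential mimics ωB97M-V/def2-TZVPD. The step also has a return barrier of 1.8 kcal/mol in electronic energy. This is the first leg of a ring inversion; the way on to the other chair was not computed.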